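`C/[N:1]=[CH:8]/[CH:2]=[C:4](/c1ccc(Cl)cc1)[O:9][C:7](C)=O`

A methyl group sits on N1 and a para-chlorophenyl group on C4 in the reaction as drawn, `C/[N:1]=[CH:8]/[CH:2]=[C:4](/c1ccc(Cl)cc1)[O:9][C:7](C)=O>>C[N:1](/[CH:8]=[CH:2]\[C:4](c1ccc(Cl)cc1)=[O:9])[C:7](C)=O`. As drawn, from left to right, this step is a 1,5-shift of an acyl group from oxygen to nitrogen.

The reactant has an open chain of N1, C8, C2 and C4. N1 is doubly bonded to C8, which carries one hydrogen, as does C2, and C2 is doubly bonded to C4. Besides the aryl group, C4 bears O9, the ester oxygen of an acetate: it links C4 to C7, a carbonyl carbon that also bears a methyl group and a doubly bonded oxygen. Across the C2-C4 double bond, C8 and O9 stand cis as drawn, and the methyl group on N1 stands trans to C2 across the N1-C8 double bond.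

The new bond N1-C7 forms and O9-C7 breaks, as C7 passes from O9 to N1. In the chain, C8-C2 rises to a double bond, C4-O9 rises to a double bond, N1-C8 drops to a single bond, and C2-C4 drops to a single bond. The product is an aryl ketone at C4, with O9 as its carbonyl oxygen. N1 is now an amide nitrogen, bonded to its methyl group, to C8 and to C7. Across the C8-C2 double bond, N1 and C4 stand cis as drawn.

One level serves throughout, B3LYP-D3(BJ)/def2-SVP, and the energies are electronic; a solvent model enters by single points alone, on the geometries optimised in the gas phase; as its zero a barrier has the reactant at its lowest located minimum. The barrier of this step is 7.2 kcal/mol in the gas phase, 6.9 kcal/mol in a conductor-like polarizable continuum model of toluene: the change of medium shifts the barrier by -0.3 kcal/mol. With 155 steps of this class counted, the median shift of the barrier is -0.9 kcal/mol; eight of ten lie between -1.5 kcal/mol and -0.2 kcal/mol; this step, itself counted, lies within that span. When a further step of the class is taken up, the barrier in the gas phase less 0.9 kcal/mol serves as the estimate of the one in the conductor-like model of toluene; the margin that goes with the estimate is 0.7 kcal/mol, the farthest that the span runs from its median; what the margin covers is the shift's spread among the counted steps, not a model's error; with 0.7 kcal/mol of margin on 0.9 kcal/mol, eight cases of ten share the sign of the shift, while its size runs from -1.5 kcal/mol to -0.2 kcal/mol. With this step's own numbers the rule reads 7.2 kcal/mol less 0.9 kcal/mol, or 6.3 kcal/mol; in the conductor-like model of toluene the calculation finds 6.9 kcal/mol, and that leaves 0.6 kcal/mol, inside the margin; with nothing taken off the gap would be 0.3 kcal/mol: on this step the rule does worse than leaving the barrier as it is.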